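Question: how high is the barrier of the step `C[C:6]1([N+:3](C)(C)[O-:9])CC[CH2:8]1>>C[C:6]1=[CH:8]CC1.C[N:3](C)[OH:9]`, and what does its transition state look like?

What the forecaster saw were the structures, the bonds that change, the level and the medium. What it could not see was any number from the calculation.

The step drawn here, read from left to right, is a Cope elimination.

Start with the drawing. The reactant `C[C:6]1([N+:3](C)(C)[O-:9])CC[CH2:8]1` is built on a four-membered carbon ring. C6 is a ring atom that bears a methyl group and N3. N3 carries two methyl groups and O9, with a positive formal charge on N3 and a negative one on O9. C8 is the ring neighbour of C6 and bears H8. H8-O9 forms, while H8-C8 and C6-N3 break. C8-C6 rises to a double bond. The products are `CC1=CCC1` and `CN(C)O`.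

The forecaster pictured O9 as an internal base reaching for H8. The forecaster reasoned that a weak C6-N3 bond at the substituted C6 and a trisubstituted new double bond should lower the barrier. Forming that double bond inside the ring should add a cost as C6 and C8 flatten. The forecaster concluded that the barrier should come out a bit above that of an open-chain case. The hydrogen should then be roughly midway in its transfer from C8 to O9 at the transition state. H8-C8 was expected to be stretched to match. The forecaster argued that C6-N3 should lengthen readily because C6 is tertiary and the bond weak. With both bonds roughly midway between their end values, the transition state should sit centrally along the path.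

Take the energies next. Here the level is ωB97M-V/def2-TZVP//B3LYP-D3(BJ)/def2-SVP in the gas phase, energies are told in electronic energy and a barrier is measured from the reactant at its lowest located minimum, save where something else is named. The overall step carries a reaction energy that comes to 11.9 kcal/mol between the separate, relaxed molecules of the two sides, in electronic energy at ωB97M-V/def2-TZVP//B3LYP-D3(BJ)/def2-SVP in the gas phase. In the calculation, for the climb to the saddle point, the barrier in electronic energy above the reactant at its lowest located minimum in the gas phase, always with the saddle point and the minima on both sides as optimised at B3LYP-D3(BJ)/def2-SVP, comes to 23.5 kcal/mol at B3LYP-D3(BJ)/def2-SVP, 25.8 kcal/mol at B3LYP/6-31G(d), 34.3 kcal/mol at M06-2X/6-311+G(d,p), 27.9 kcal/mol at PBE0-D3(BJ)/def2-TZVP and 33.6 kcal/mol at ωB97M-V/def2-TZVP. The blind forecast of 30.0 kcal/mol for the barrier in electronic energy above the reactant at its lowest located minimum at ωB97M-V/def2-TZVP//B3LYP-D3(BJ)/def2-SVP in the gas phase lies 3.6 kcal/mol under the calculated value.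

The geometry of that saddle point is the second part of the question. The optimised structures have H8-C8 at 1.10 Å at the reactant end of the path and H8-C8 at 1.31 Å at the transition state. The forecast of 1.35 Å for H8-C8 is 0.04 Å longer than the calculated value and counts as a hit. On the carbon-nitrogen side, the computed path has C6-N3 at 1.56 Å at the reactant end of the path and C6-N3 at 2.21 Å at the transition state. For this bond, the forecast of 2.10 Å for C6-N3 is 0.11 Å shorter than the calculated value and counts as a hit. The oxygen end of the transfer has H8-O9 at 1.29 Å and H8-O9 at 0.97 Å at the product end of the path. The saddle point has an angle H8-C8-C6-N3 of 2° at the transition state.

Lengths alone leave the question of how far each bond has come. For that measure, bond orders are Wiberg bond orders in the IAO basis and charges are IAO charges, at B3LYP-D3(BJ)/def2-SVP. The bonds stand at a bond order of 0.49 for H8-C8 at the transition state, a bond order of 0.39 for H8-O9 and a bond order of 0.33 for C6-N3. The ring bond C8-C6, drawn as the new double bond, has a bond order of 1.30 for C8-C6. Along the path H8-C8 and H8-O9 change together, and H8-C8 and H8-O9 are about equally far along at the transition state. Among the charges, O9 has a charge of -0.71 e on O9 at the reactant end of the path and a charge of -0.50 e on O9 at the transition state. N3 has a charge of 0.27 e on N3 at the reactant end of the path and a charge of 0.08 e on N3 at the transition state. H8 has a charge of 0.16 e on H8 at the reactant end of the path and a charge of 0.24 e on H8 at the transition state.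

Progress in bond order is the last measure to place. H8-C8 has made 48% of its change in bond order, and H8-O9 has made 47% of its change in bond order. C6-N3 has made 62% of its change in bond order. The three forming and breaking bonds have made 52% of their change in bond order on average. The path has a single stage. On where the saddle point lies, the blind forecast that the transition state would be central holds: the saddle point is central.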